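The step as drawn is `N/[CH:6]=[CH:2]/[CH:7]=[C:4](O)O>>N[CH:6]1[C:4](O)(O)[CH:7]=[CH:2]1`.

In this step, as in every member of its class, a carbon-carbon bond forms, a carbon-carbon single bond becomes a double bond and two carbon-carbon double bonds become single bonds; the members are steps that start from one molecule, all from a public data set and recomputed here. The sorting looks at the changing bonds and at which of them share an atom, at nothing beyond in the molecule; the members hold up to 10 non-hydrogen atoms.

The one bond to be made is C4-C6, between the two ends of the carbon chain, and no bond breaks outright. C4-C7 drops to a single bond, C6-C2 drops to a single bond, and C7-C2 rises to a double bond. The reactant is an open-chain diene of four carbons in the sequence C6, C2, C7, C4, with no formal charge on any atom. C6 bears an amino group and one hydrogen, C2 and C7 bear one hydrogen each, and C4 bears two hydroxyl groups and no hydrogen. As drawn, the amino group and C7 stand on opposite sides of the C6-C2 double bond. No partner enters and nothing leaves, which makes the product an isomer of the reactant. The product is a cyclobutene, its ring of four carbons closed by C4-C6. C4 is now a ring carbon carrying both hydroxyl groups, and C6 a ring carbon carrying the amino group and a hydrogen. At the saddle point the reacting atoms form a ring of four atoms.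

The two barriers told here count from the minimum at the reactant end of the path; in this class one molecule passes through the saddle point; all at B3LYP-D3(BJ)/def2-SVP in the gas phase, the geometries and harmonic frequencies too. No vibration is ever at rest; what all of them keep at absolute zero is the zero-point energy, and its change enters the barrier. This step has an electronic barrier of 40.3 kcal/mol; with zero-point energy it stands at 39.4 kcal/mol: a correction of -0.9 kcal/mol. Over 344 counted steps of the class: a median correction of -1.3 kcal/mol, -1.8 kcal/mol to -0.8 kcal/mol for four in five; this step's correction lies inside that range. A margin of 0.5 kcal/mol around the electronic barrier less 1.3 kcal/mol took in at least four in five of these steps: keep it for a further step. Checked on this step itself: 39.0 kcal/mol from the rule, 39.4 kcal/mol from the calculation, a distance of 0.4 kcal/mol, inside the margin.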